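The question is which bonds change in this step and where its barrier stands within its class. In `C/[N:5]=[C:2](\c1ccc(Br)cc1)[O:3][c:8]1ccccc1>>C[N:5]([C:2](c1ccc(Br)cc1)=[O:3])[c:8]1ccccc1`, a methyl group sits on N5, a phenyl ring with bromine para to the point of attachment sits on C2, and an unsubstituted phenyl ring is joined to O3 through its ring carbon C8. The step drawn here, read from left to right, is a Chapman rearrangement. The reactant is an aryl imidate. Its central carbon C2 is bound to O3 by a single bond and to N5 by a double bond, and the third substituent of C2 is the brominated ring. O3 has two carbon partners, C2 and C8, while N5 has two carbon partners of its own, C2 and the methyl carbon. O3 and N5 are both attached to C2, and the chain of reacting atoms runs C8, O3, C2, N5. The product is an amide in which N5 bears three carbon partners: the methyl carbon, C2 and C8. C8-O3 breaks, and the ring carbon C8 passes from O3 to N5. C8-N5 is the new bond. O3-C2 rises to a double bond, which leaves O3 as the carbonyl oxygen with C2 as its sole partner. C2-N5 drops to a single bond, the amide link between the carbonyl carbon and the nitrogen. Every barrier here is an electronic energy at B3LYP-D3(BJ)/def2-SVP; each barrier stands above the reactant at its lowest located minimum; nothing was optimised in a solvent model: the gas-phase geometries are kept, and the energy in such a model is computed on them as they are. In the gas phase this step's barrier is 39.7 kcal/mol; in a conductor-like polarizable continuum model of acetonitrile it is 38.2 kcal/mol, and the shift is -1.5 kcal/mol. Among the steps counted for the class, 151 in all, this change of medium moves the barrier by -2.1 kcal/mol in the median; -3.5 kcal/mol to -1.1 kcal/mol covers eight of ten steps; this step is one of the counted; it lies within that span. When a further step of the class is taken up, the barrier in the gas phase less 2.1 kcal/mol serves as the estimate of the one in the conductor-like model of acetonitrile; the margin on that is 1.4 kcal/mol (so far does the span reach from its median); the margin is on the shift alone, not on how true the continuum model is; more than half of the median shift is margin here (1.4 kcal/mol of 2.1 kcal/mol): the direction carries to a further step, the size much less so. Taking this step as the case, 39.7 kcal/mol less 2.1 kcal/mol is 37.6 kcal/mol, beside 38.2 kcal/mol computed in the conductor-like model of acetonitrile, a distance of 0.6 kcal/mol, inside the margin; the barrier in the gas phase, left as it is, lies 1.5 kcal/mol from the value computed in the conductor-like model of acetonitrile.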